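`c1ccc(O/[CH:2]=[CH:9]\[CH2:5][O:3][C:6]#[N:1])cc1>>c1ccc(O[C@@H:2]([N:1]=[C:6]=[O:3])[CH:9]=[CH2:5])cc1`

`CC(C)O/[CH:2]=[CH:9]\[CH2:5][O:3][C:6]#[N:1]>>CC(C)O[C@@H:2]([CH:9]=[CH2:5])[N:1]=[C:6]=[O:3]`

Read from left to right, both reactions drawn here are of one class: each is a [3,3]-sigmatropic rearrangement of an allylic cyanate or thiocyanate to an isocyanate or isothiocyanate.

Both the phenoxy member and the isopropoxy member carry the same reacting chain: an oxygen atom on C2, the double bond C9-C2, the methylene carbon C5 bonded to C9, and on C5 a cyanate group, in which O3 is bonded to C6 and C6 is triply bonded to N1. In each member N1-C2 forms and O3-C5 breaks, and at the transition state the reacting atoms N1, C6, O3, C5, C9 and C2 form a ring of six atoms. In the same step C9-C2 drops to a single bond, C5-C9 rises to a double bond and C6-O3 rises to a double bond, while N1-C6, drawn triple in the reactant, is drawn double in the product. The one group that is changed stands on C2, an atom that gains a bond: it is phenoxy in the phenoxy member and isopropoxy in the isopropoxy member, bonded to C2 through its oxygen atom, which lies outside the ring of reacting atoms. Each product is an isocyanate: C2 carries one hydrogen, the group's oxygen atom, N1 of the isocyanate group, and a vinyl group built from C9 and the terminal methylene C5.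

A gap is called only where it is larger than 1.0 kcal/mol; either member's barrier starts from the reactant at its lowest located minimum; electronic energy and the gas phase hold for every barrier here; the energies at both levels rest on the geometries optimised at B3LYP-D3(BJ)/def2-SVP. At M06-2X/def2-TZVP the barrier is 16.4 kcal/mol for the phenoxy member and 15.5 kcal/mol for the isopropoxy member: 0.9 kcal/mol apart, and so too close to call. The phenoxy member's barrier stands at 14.2 kcal/mol and the isopropoxy member's at 13.1 kcal/mol at ωB97M-V/def2-TZVP; the isopropoxy member's is the lower by 1.1 kcal/mol. Between M06-2X/def2-TZVP and ωB97M-V/def2-TZVP the two barriers move by -2.2 kcal/mol (the phenoxy member) and -2.4 kcal/mol (the isopropoxy member): the gap (the isopropoxy member's barrier less the phenoxy member's) goes from -0.9 kcal/mol to -1.1 kcal/mol and so moves by 0.2 kcal/mol. With 206 pairs of 148 reactions of this class counted, the sizes of the moves have these medians: 2.4 kcal/mol for a barrier, 0.2 kcal/mol for a gap; for eight of ten gaps the move is 0.3 kcal/mol or less; of the 139 pairs whose gap is called at M06-2X/def2-TZVP, the order is kept at ωB97M-V/def2-TZVP by 134, turned round by none and too close to call for 5; this pair is among those counted. When a further pair of the class is taken up, the estimate of the gap at ωB97M-V/def2-TZVP is the gap at M06-2X/def2-TZVP, to within 0.3 kcal/mol in eight cases of ten; a barrier by itself moves by 2.4 kcal/mol in the median, at least twice as far as a gap (0.2 kcal/mol); these numbers leave aside how near either level comes to the truth. This pair's gap moves by 0.2 kcal/mol, within the 0.3 kcal/mol that eight of ten keep; too close to call at M06-2X/def2-TZVP, the pair's order is called at ωB97M-V/def2-TZVP: the isopropoxy member has the lower barrier.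

How often such an estimate holds was counted on some computed cases of the class; for further cases it may hold less often.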